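A: On seeing `C(C)(c1[c:2]([O-:6])ccc(c1)Oc1ccc(NC(=O)C)cc1Cl)(C)C.[CH3:3][Br:4]>>c1(Oc2c(Cl)cc(NC(=O)C)cc2)cc[c:2]([O:6][CH3:3])c(C(C)(C)C)c1.[Br-:4]`, the forecaster thought that the methyl carbon should be the easiest possible electrophile and that bromide should leave well.

B: As drawn, the step is a displacement of halide from an alkyl halide by an aryloxide. What changes in the drawing?

A: The substrate carries its charge on O6, which sits on C2, and the bromomethane holds C3 and Br4. O6-C3 forms and C3-Br4 breaks.

B: How was the attack pictured?

A: The forecaster pictured O6 coming in on C3 from the side opposite Br4. It expected C3 to look flattened at the saddle point.

B: Was the aryloxide given full credit as a nucleophile?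

A: The forecaster reasoned that the charge would spread into the ring, so O6 should be softer and less basic than a small alkoxide.

B: And the tert-butyl group on the ring carbon next to C2?

A: The forecaster expected the methyl group to tilt clear of it at a minor cost. Contacts between the partners that the transition state loses would raise the barrier somewhat. It expected a clearly exothermic step. The forecaster judged the barrier from these points.

B: And the lengths?

A: The forecaster reasoned that the transition state should be fairly early. It expected the new oxygen-carbon bond to be long beside the one in the product. The carbon-bromine bond should be stretched only in part.

B: Then on to the calculation. What stands behind its energies?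

A: Gas-phase free energy (low modes after Grimme, 298 K, 1 atm) is meant, measured from the partners' complex, where nothing else is named. The source of both geometries and energies is OrbMol v2, a neural network potential.

B: What is the barrier?

A: The calculation arrives at a barrier that comes to 13.4 kcal/mol. The blind guess of 11.0 kcal/mol for the barrier proved 2.4 kcal/mol too low. The path started from a single initial conformer.

B: What do the bonds look like at the transition state?

A: GFN2-xTB gave both the charges and the Wiberg bond orders. The saddle point carries a bond order of 0.35 for O6-C3 in the transition state, beside a bond order of 0.56 for C3-Br4 and a bond order of 1.30 for C2-O6.

B: And the charge on each partner?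

A: The substrate has given up charge at the transition state, and the bromomethane has taken up charge at the transition state.

B: Now C3-Br4, in distances.

A: The reactant has C3-Br4 of length 1.96 Å at the reactant end of the path, and the saddle point has C3-Br4 measuring 2.35 Å at the saddle. The guess of 2.30 Å for C3-Br4 lay 0.05 Å too short.

B: And O6-C3?

A: The product has O6-C3 measuring 1.43 Å at the path's end, and the saddle point has O6-C3 at 2.02 Å at the saddle point. The forecast of 2.02 Å for O6-C3 came out right to the printed digit. The potential was built to copy ωB97M-V in def2-TZVPD.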